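Notes to self on the fragmentation of `O=COCO`, written with labels as `[CH:2](=[O:9])[O:6][CH2:7][OH:1]`. Start with what sits where. C2 is the formyl carbon: it carries H2, the carbonyl oxygen O9 and the ester oxygen O6. O6 links C2 to the methylene carbon C7, and C7 carries the hydroxyl oxygen O1. The products are carbon monoxide from C2 and O9, formaldehyde from C7 and O6, and water from O1 with the former H2; the whole reaction is `[CH:2](=[O:9])[O:6][CH2:7][OH:1]>>[O+:9]#[C-:2].[O:6]=[CH2:7].[OH2:1]`.

Bond list from the drawings. O1-H2 forms. C2-H2 breaks. C7-O1 breaks. C2-O6 breaks. C7-O6 rises to a double bond. C2-O9 rises to a triple bond. The atoms H2, C2, O6, C7 and O1 make a ring of five atoms at the transition state, so the hydrogen passes across the ring from carbon to oxygen.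

What would one guess from the structures alone? The forecaster reasoned, mistakenly, that nothing in the molecule helps to carry charge or radical character along the way; in fact oxygen lone pairs can stabilise a positive charge or a radical at C7. It reasoned that a formyl hydrogen shift with release of carbon monoxide should be costly, and that a further carbon-oxygen cleavage in the same step should make it costlier still. On the sequence, the forecaster expected the hydrogen transfer to O1 to come before the cleavage of C7-O1. It reasoned that O1 should leave more easily once it is partly protonated. From that staggering the forecaster expected a path in two stages through the one saddle point. The forecaster assumed an energetically unfavourable step and therefore expected a late transition state.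

Now along the path. Conventions before anything else: the level is B3LYP-D3(BJ)/def2-SVP in the gas phase and the energies are given in electronic energy, unless something else is named; a barrier is counted from the minimum at the reactant end of the path. Also, bond orders are Wiberg bond orders in the IAO basis.

A point on the reactant side of the saddle comes up now, and the things to look at are the gap between O1 and H2 and the two carbon-oxygen single bonds: at 25% of the stretch of the path in which the bonds change the electronic energy at B3LYP-D3(BJ)/def2-SVP in the gas phase is 46.2 kcal/mol above the minimum at the reactant end of the path, with O1-H2 at 1.55 Å (bond order 0.13), C2-H2 at 1.14 Å (0.78), C7-O1 at 1.60 Å (0.81), C2-O6 at 1.77 Å (0.65).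

Where does the saddle point lie on this stretch? The calculation says that the transition state comes at 37% of the stretch of the path in which the bonds change. For the two bonds to the migrating hydrogen, O1-H2 and C2-H2 are about equally far along at the transition state. On the position: the blind forecast that the transition state would be late does not hold: judged by how far the bond changes have come, the transition state is central.

How high is the top? The calculation gives a barrier of 57.0 kcal/mol in electronic energy above the minimum at the reactant end of the path at B3LYP-D3(BJ)/def2-SVP in the gas phase. The second level, on the same geometries, gives a barrier of 57.5 kcal/mol in electronic energy above the minimum at the reactant end of the path at ωB97M-V/def2-TZVP//B3LYP-D3(BJ)/def2-SVP in the gas phase. On the height: the blind forecast of 62.0 kcal/mol for the barrier in electronic energy above the minimum at the reactant end of the path at B3LYP-D3(BJ)/def2-SVP in the gas phase came out 5.0 kcal/mol too high.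

Do the bonds go one by one? For the new bond to hydrogen, O1-H2 is half changed at 37% of the stretch of the path in which the bonds change, and for the hydroxyl carbon-oxygen bond, C7-O1 is half changed at 42% of that stretch. On the sequence: the blind forecast that O1-H2 would change before C7-O1 along the path stays open: the calculation does not settle it. On the shape of the path: the forecast that the path would run in two stages does not hold: along the path the bonds change in one stage.

Finally the product end, where the question is how separate the three fragments are and how the water looks: at 98% of the stretch of the path in which the bonds change the electronic energy at B3LYP-D3(BJ)/def2-SVP in the gas phase is 29.0 kcal/mol above the minimum at the reactant end of the path, with O1-H2 at 0.98 Å (bond order 0.80), C2-H2 at 2.01 Å (0.08), C7-O1 at 2.28 Å (0.12), C2-O6 at 2.41 Å (0.07).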